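The forecaster could see the structures, the bonds that change, the level, the medium and what was asked; it could see no number of the calculation. The reaction as drawn is `c1(cccnc1)C#Cc1nc2ccc[c:9]([Cl:4])c2cc1.n1[n-:6]ccc1>>[Cl-:4].c1(cnccc1)C#Cc1ccc2c(n1)ccc[c:9]2-[n:6]1nccc1`.

The substrate carries chlorine on C9, a carbon of the ring without nitrogen. The pyrazolide bears its negative charge on N6. C9-N6 forms and Cl4-C9 breaks, and chloride leaves. The change drawn is an attack of an anion on an aromatic carbon that bears a halogen.

How high should the barrier be? The forecaster reasoned that C9 would be less activated than the best carbons of the nitrogen ring, because it lay on the carbocyclic ring. It reasoned that negative charge could still flow through the ring-fusion carbon onto the ring nitrogen. The alkynyl pyridine arm was expected to help a little through inductive withdrawal and polarizability. The forecaster judged the pyrazolide a delocalized and fairly weak nucleophile. It expected ion-dipole attraction to bind the partners well, and that this binding would be partly given up at the transition state. The forecaster concluded that the barrier should lie above that of a nitro-activated ring and below that of plain chlorobenzene.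

What should the saddle point look like? The forecaster reasoned that the ring would have to carry substantial charge there, so the structure should lie near the adduct-like region. The new bond was expected to be well developed but clearly longer than a normal bond between an aryl carbon and nitrogen. The forecaster expected the carbon-chlorine bond to be noticeably stretched from its usual length, because loss of chloride should be coupled to the addition.

Behind energies and coordinates stands a neural network potential, OrbMol v2. Barriers count from the partners' complex, in gas-phase electronic energy.

How high is the step? The climb comes out as a 20.4 kcal/mol barrier. The blind forecast of 19.0 kcal/mol for the barrier turned out 1.4 kcal/mol too low. The step as drawn comes with a reaction energy of -30.6 kcal/mol, from one end of the path to the other, the products lying together as one complex. Only one starting arrangement and conformer of the partners was followed.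

Now the two changing bonds. GFN2-xTB provided both the charges and the Wiberg bond orders. The saddle point carries C9-N6 with a bond order of 0.39 in the transition state, beside Cl4-C9 with a bond order of 0.91.

In the reactants C9 and N6 are separate atoms of two partners. The product shows C9-N6 at 1.42 Å at the path's product end. The computed saddle point has C9-N6 at 1.97 Å at the transition state. The forecast of 1.85 Å for C9-N6 turned out 0.12 Å too short.

The other bond belongs to the substrate. On the reactant side the calculation shows Cl4-C9 at 1.74 Å at the reactant end. The saddle point shows Cl4-C9 at 1.78 Å at the transition state. The forecast of 2.05 Å for Cl4-C9 came out 0.27 Å too long. The potential was built to copy ωB97M-V with def2-TZVPD. To match DFT on steps of this kind, the energy of the saddle point was lowered by three tenths of a kcal/mol.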